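What is the barrier of the step below, and how does its value depend on the kind of energy, the level of theory and the medium?

The step is `CC(=O)[C:9](C)=[N+:8]=[N-:4].C[C:5]#[C:6]c1cccnc1>>CC(=O)[C@@:9]1(C)[N:8]=[N:4][C:5](C)=[C:6]1c1cccnc1`. C9 carries an acetyl group and a methyl group and is bonded to N8, and N4 is the end of the diazo group. C5 carries a methyl group and C6 a pyridyl ring. The step drawn here, read from left to right, is a 1,3-dipolar cycloaddition of a diazo compound to an alkyne. Two bonds form, C9-C6 and N4-C5, closing a five-membered ring of C9, N8, N4, C5 and C6. C9-N8 drops to a single bond, and C6-C5 drops to a double bond.

The acetyl group on C9 should make the dipole less reactive and raise the barrier. An internal alkyne should also be less reactive than a terminal one. The forecaster thought that the emerging quaternary C9 would add to the barrier. The forecaster judged that the s-trans carbonyl group would place the transition state a little higher. The pyridyl ring on C6 might help slightly by lowering the acceptor orbital of the alkyne. The forecaster reasoned that trading a triple bond and a diazo linkage for two sigma bonds and a ring would be strongly exothermic. Conjugation lost at the acetyl group and the pyridyl ring should take back part of that, and so should the quaternary carbon in the product, though the forecaster was mistaken about the pyridyl ring, which stays conjugated with the C6-C5 double bond.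

From here on, the level is ωB97M-V/def2-TZVP//B3LYP-D3(BJ)/def2-SVP in the gas phase, the energies are given in electronic energy and a barrier is counted from the separated molecules, unless something else is named. The saddle point of the step lies at a barrier of 17.6 kcal/mol above the separated molecules, in electronic energy at ωB97M-V/def2-TZVP//B3LYP-D3(BJ)/def2-SVP in the gas phase. The blind forecast of 23.0 kcal/mol for the barrier in electronic energy above the separated molecules at ωB97M-V/def2-TZVP//B3LYP-D3(BJ)/def2-SVP in the gas phase came out 5.4 kcal/mol too high.

Zero-point energy is the first addition, with a barrier of 18.4 kcal/mol above the separated molecules, in electronic energy with zero-point energy at ωB97M-V/def2-TZVP//B3LYP-D3(BJ)/def2-SVP in the gas phase. Enthalpy follows, with a barrier of 17.9 kcal/mol above the separated molecules, in enthalpy at ωB97M-V/def2-TZVP//B3LYP-D3(BJ)/def2-SVP in the gas phase. Free energy brings a barrier of 32.9 kcal/mol above the separated molecules, in free energy (harmonic, 1 atm) at ωB97M-V/def2-TZVP//B3LYP-D3(BJ)/def2-SVP in the gas phase. The treatment of low modes after Grimme gives each vibration an entropy between that of a harmonic oscillator and that of a free rotor, the closer to the rotor the softer the vibration, while zero-point energy and enthalpy stay harmonic. That treatment gives a barrier of 33.0 kcal/mol above the separated molecules, in free energy (low modes after Grimme, 1 atm) at ωB97M-V/def2-TZVP//B3LYP-D3(BJ)/def2-SVP in the gas phase. With the other standard state comes a barrier of 31.1 kcal/mol above the separated molecules, in free energy (low modes after Grimme, 1 M) at ωB97M-V/def2-TZVP//B3LYP-D3(BJ)/def2-SVP in the gas phase.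

Turning to the level of theory, with the saddle point and the minima on both sides kept as optimised at B3LYP-D3(BJ)/def2-SVP, the barrier in electronic energy above the separated molecules in the gas phase comes to 13.6 kcal/mol at B3LYP-D3(BJ)/def2-SVP, 24.1 kcal/mol at B3LYP/6-31G(d), 13.5 kcal/mol at PBE0-D3(BJ)/def2-SVP, 20.7 kcal/mol at ωB97X-D/def2-TZVP and 17.6 kcal/mol at ωB97M-V/def2-TZVP.

Solvent comes at the end of the list: the barrier, counted from the separated molecules, rises by 2.3 kcal/mol on the way from the gas phase into the SMD (solvation model based on density) continuum model of acetonitrile, at B3LYP-D3(BJ)/def2-SVP, in electronic energy.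

The step leads to the ring product. It has a reaction energy of -41.6 kcal/mol between the minima at the two ends of the path, in electronic energy at ωB97M-V/def2-TZVP//B3LYP-D3(BJ)/def2-SVP in the gas phase. The calculation adds a reaction energy of -49.0 kcal/mol between the separate, relaxed molecules of the two sides, in electronic energy at ωB97M-V/def2-TZVP//B3LYP-D3(BJ)/def2-SVP in the gas phase. The blind forecast of -37.0 kcal/mol for the reaction energy in electronic energy between the separate, relaxed molecules of the two sides at ωB97M-V/def2-TZVP//B3LYP-D3(BJ)/def2-SVP in the gas phase came out 12.0 kcal/mol too high.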